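`[CH:5]#[N+:7][S-:3].CC(=O)O[CH:9]=[C:1](C)C`

What does putting a difluoromethyl group in place of hydrogen on C5 do to the barrier of this ring closure, and what differs at the transition state?

Both reactions start from the same alkene, `CC(=O)O[CH:9]=[C:1](C)C`, in which C9 carries the acetate oxygen and C1 carries two methyl groups. Both form the same two bonds to it, C5-C1 and S3-C9, from a partner whose chain runs from C5 through N7 to S3. The hydrogen member is `[CH:5]#[N+:7][S-:3].CC(=O)O[CH:9]=[C:1](C)C>>CC(=O)O[C@H:9]1[S:3][N:7]=[CH:5][C:1]1(C)C`, and the difluoromethyl member is `FC(F)[C:5]#[N+:7][S-:3].CC(=O)O[CH:9]=[C:1](C)C>>CC(=O)O[C@@H:9]1[S:3][N:7]=[C:5](C(F)F)[C:1]1(C)C`. In each, C1-C9 drops to a single bond and C5-N7 is drawn as a double bond in the product. Each product holds a five-membered ring of sulfur, nitrogen and three carbons.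

The one change sits on C5, an atom that gains a bond. S3 stands two bonds away from C5, at the other end of the chain. Three questions are open. Does the group move the barrier, and in which direction? Does the transition state differ at C5-C1 alone, or at S3-C9 as well? Where do the charges on the reacting atoms differ?

Energies are given in electronic energy at ωB97M-V/def2-TZVP//B3LYP-D3(BJ)/def2-SVP in the gas phase, unless something else is named, and a barrier is counted from the separated molecules. In the calculation, going from the hydrogen member to the difluoromethyl member lowers the barrier in electronic energy above the separated molecules at ωB97M-V/def2-TZVP//B3LYP-D3(BJ)/def2-SVP in the gas phase by 3.2 kcal/mol, from 11.0 kcal/mol to 7.8 kcal/mol.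

Now the transition states. Bond orders are Wiberg bond orders in the IAO basis and charges are IAO charges, at B3LYP-D3(BJ)/def2-SVP. The transition state is early in both members. The group stands on C5. The bond to look at next is C5-C1. C5-C1 at the transition state of the difluoromethyl member, 2.26 Å, is longer than that bond at the transition state of the hydrogen member, 2.19 Å. Then comes S3-C9, along with the alkene carbons C1 and C9. The two members are about the same in the S3-C9 distance, the charge on C1 and the charge on C9, all at the transition state. On C5, which carries the group, the charge on C5 at the transition state of the difluoromethyl member, 0.03 e, is more positive than that at the transition state of the hydrogen member, -0.05 e.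

Where does each step end? The reaction energy in electronic energy between the separate, relaxed molecules of the two sides at ωB97M-V/def2-TZVP//B3LYP-D3(BJ)/def2-SVP in the gas phase for the hydrogen member, -53.0 kcal/mol, is higher than that for the difluoromethyl member, -61.0 kcal/mol. How far does the effect on the barrier hang on the level of the geometry? The barrier in electronic energy above the separated molecules at B3LYP-D3(BJ)/def2-SVP in the gas phase for the hydrogen member, 6.0 kcal/mol, is higher than that for the difluoromethyl member, 1.4 kcal/mol.

One reacting atom is still open, S3. The charge on S3 at the transition state of the difluoromethyl member, 0.03 e, is more positive than that at the transition state of the hydrogen member, -0.03 e. Does the barrier go along with the charge on S3?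

In this pair the lower barrier in electronic energy above the separated molecules at ωB97M-V/def2-TZVP//B3LYP-D3(BJ)/def2-SVP in the gas phase goes with the more positive charge on S3 at the transition state.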